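How high is the barrier of the step below, and what number does each level of theory give for it on one set of optimised structures?

In `COC(=O)C[N-:2]/[N+:9](C)=[N:5]/C`, the terminal nitrogen N2 carries the formal negative charge and a methylene group that bears the methyl ester. The central nitrogen N9 carries the formal positive charge and a methyl group. N5, at the other end, carries a methyl group and is double-bonded to N9. In `C[CH:8]=[CH2:3]`, C8 carries a methyl group, and C3 is the methylene end of the double bond.

The step as drawn is `COC(=O)C[N-:2]/[N+:9](C)=[N:5]/C.C[CH:8]=[CH2:3]>>COC(=O)C[N:2]1[N:9](C)[N:5](C)[CH2:3][C@@H:8]1C`.

The step drawn here, read from left to right, is a 1,3-dipolar cycloaddition of an azimine to an alkene.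

N5-C3 forms and N2-C8 forms, and the product holds a ring of five atoms. N5-N9 drops to a single bond, and C3-C8 drops to a single bond. At the saddle point the reacting atoms form a ring of five atoms, and the arrangement is endo.

The saddle point and the minima on both sides were optimised at B3LYP-D3(BJ)/def2-SVP, and every other level here is a single point on those geometries. What barrier and what reaction energy belong to the level of the geometries? What does each further level give, and what is its shift?

For the numbers, the level is B3LYP-D3(BJ)/def2-SVP in the gas phase and the energies are given in electronic energy, unless something else is named; a barrier is counted from the separated molecules. The calculation finds a 21.4 kcal/mol barrier in electronic energy above the separated molecules at B3LYP-D3(BJ)/def2-SVP in the gas phase. Closing the ring comes with a -32.5 kcal/mol reaction energy in electronic energy between the separate, relaxed molecules of the two sides at B3LYP-D3(BJ)/def2-SVP in the gas phase.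

What remains when the basis set stays and the level becomes B3LYP/def2-SVP? On those geometries the step has a 30.0 kcal/mol barrier in electronic energy above the separated molecules at B3LYP/def2-SVP//B3LYP-D3(BJ)/def2-SVP in the gas phase. The two sides stand at a -23.7 kcal/mol reaction energy in electronic energy between the separate, relaxed molecules of the two sides at B3LYP/def2-SVP//B3LYP-D3(BJ)/def2-SVP in the gas phase. In electronic energy in the gas phase, the change from B3LYP-D3(BJ)/def2-SVP to B3LYP/def2-SVP//B3LYP-D3(BJ)/def2-SVP raises the barrier, counted from the separated molecules, by 8.6 kcal/mol.

What does B3LYP-D3(BJ)/6-31G(d) give, with the basis set exchanged? Here the saddle point stands at a 20.6 kcal/mol barrier in electronic energy above the separated molecules at B3LYP-D3(BJ)/6-31G(d)//B3LYP-D3(BJ)/def2-SVP in the gas phase. For the two sides there is a -31.9 kcal/mol reaction energy in electronic energy between the separate, relaxed molecules of the two sides at B3LYP-D3(BJ)/6-31G(d)//B3LYP-D3(BJ)/def2-SVP in the gas phase. In electronic energy in the gas phase, the change from B3LYP-D3(BJ)/def2-SVP to B3LYP-D3(BJ)/6-31G(d)//B3LYP-D3(BJ)/def2-SVP moves the barrier, counted from the separated molecules, by 0.8 kcal/mol, which counts as about the same.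

What does ωB97X-D/def2-SVP give, on the original basis set? On the same geometries the step has a 24.6 kcal/mol barrier in electronic energy above the separated molecules at ωB97X-D/def2-SVP//B3LYP-D3(BJ)/def2-SVP in the gas phase. The ring closure comes with a -40.5 kcal/mol reaction energy in electronic energy between the separate, relaxed molecules of the two sides at ωB97X-D/def2-SVP//B3LYP-D3(BJ)/def2-SVP in the gas phase. In electronic energy in the gas phase, the change from B3LYP-D3(BJ)/def2-SVP to ωB97X-D/def2-SVP//B3LYP-D3(BJ)/def2-SVP raises the barrier, counted from the separated molecules, by 3.2 kcal/mol.

And what does ωB97M-V/def2-TZVP give? On those same geometries the calculation yields a 27.8 kcal/mol barrier in electronic energy above the separated molecules at ωB97M-V/def2-TZVP//B3LYP-D3(BJ)/def2-SVP in the gas phase. Between the two sides stands a -34.0 kcal/mol reaction energy in electronic energy between the separate, relaxed molecules of the two sides at ωB97M-V/def2-TZVP//B3LYP-D3(BJ)/def2-SVP in the gas phase. In electronic energy in the gas phase, the change from B3LYP-D3(BJ)/def2-SVP to ωB97M-V/def2-TZVP//B3LYP-D3(BJ)/def2-SVP raises the barrier, counted from the separated molecules, by 6.4 kcal/mol.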